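`Clc1cccc([N:3]=[N+:6]=[N-:9])c1.N#C[C:2](C#N)=[CH2:7]`

A chlorophenyl ring sits on N3, two cyano groups sit on C2, and C7 is a methylene end in the step drawn as `Clc1cccc([N:3]=[N+:6]=[N-:9])c1.N#C[C:2](C#N)=[CH2:7]>>N#C[C:2]1(C#N)[N:9]=[N:6][N:3](c2cccc(Cl)c2)[CH2:7]1`. The step drawn here, read from left to right, is a 1,3-dipolar cycloaddition of an azide to an alkene. The azide `[N-:9]=[N+:6]=[N:3]c1cccc(Cl)c1` contains a chain of three nitrogen atoms, N3, N6 and N9, drawn with a positive formal charge on N6 and a negative formal charge on N9. N3 is the chain end attached to the ring, where a chlorine atom stands meta to it, and N9, the other chain end, carries no substituent. The alkene `[CH2:7]=[C:2](C#N)C#N` has its double bond between C2 and C7; C2 bears no hydrogen atom, and C7 bears two. On the product side stands one molecule, `N#C[C:2]1(C#N)[CH2:7][N:3](c2cccc(Cl)c2)[N:6]=[N:9]1`, which contains a five-membered ring of three nitrogen atoms and two carbon atoms. Two bonds form, N3-C7 and N9-C2. The first of these joins the substituted chain end to the methylene end, and the second joins the unsubstituted chain end to the carbon with the cyano groups. C7-C2 and N3-N6 each drop to a single bond and remain in the ring. None of the drawn bonds breaks. In the product, C2 is a quaternary ring carbon, and the drawn formal charges on N6 and N9 are gone. The two reaction energies told here are taken between the separate, relaxed molecules of the two sides, as the product side's energy less the reactant side's; geometries, harmonic frequencies and energies are all computed at B3LYP-D3(BJ)/def2-SVP in the gas phase; in this class two molecules become one. For this step the calculation gives a reaction energy of -16.5 kcal/mol in electronic energy and of -13.3 kcal/mol with zero-point energy: its correction is +3.2 kcal/mol. Zero-point energy is what vibrations hold even at absolute zero; one molecule made from two has more vibrations than the two had together. Over 22,029 computed steps of every class in which two molecules become one (up to 28 non-hydrogen atoms), the median of the corrections is +4.5 kcal/mol and four in five fall between +3.4 kcal/mol and +5.6 kcal/mol; without a class to go by, the estimate is the electronic reaction energy plus 4.5 kcal/mol, give or take 1.1 kcal/mol. That margin comes from the classes counted, most of them cycloadditions, and holds less often outside them. Set apart as this class, 636 counted steps show a median correction of +4.0 kcal/mol, with +3.6 kcal/mol to +4.5 kcal/mol for four in five; the step told here stands under that range. To estimate the reaction energy with zero-point energy of a further step of this class, add 4.0 kcal/mol to its electronic reaction energy and allow 0.5 kcal/mol (how far that range reaches from its median); such a margin covers the correction alone and says nothing of how accurate either reaction energy is. For this step the count of molecules alone leads to -12.0 kcal/mol, the calculation to -13.3 kcal/mol: a gap of 1.3 kcal/mol, outside the count's margin of 1.1 kcal/mol. Worked with the class's median, -16.5 kcal/mol plus 4.0 kcal/mol comes to -12.5 kcal/mol, 0.8 kcal/mol from the computed -13.3 kcal/mol, outside the class's margin of 0.5 kcal/mol; of the two the class's rule lands nearer.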